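`CCOC(=O)[C@@:7]1(C(F)(F)F)[CH2:3][C:5](=O)[O:8]1`

Take the drawing first, and look at what stands around the ring. There is a four-membered ring of three carbons and one oxygen. C7 carries two substituents, the ethyl ester group and the trifluoromethyl group, and within the ring it is bonded to C3 and O8. What stands on C3? Two hydrogens and nothing else: it is a methylene carbon. C5 links C3 to O8 and carries a carbonyl oxygen. Here is the step with those labels in place: `CCOC(=O)[C@@:7]1(C(F)(F)F)[CH2:3][C:5](=O)[O:8]1>>CCOC(=O)[C:7](C(F)(F)F)=[CH2:3].O=[C:5]=[O:8]`.

The step drawn here, read from left to right, is a loss of carbon dioxide from a beta-lactone ([2+2] cycloreversion to an alkene).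

Now read the two sides against each other. C3-C5 breaks and C7-O8 breaks. C3-C7 rises to a double bond, and O8-C5 rises to a double bond. On the right you find two molecules and no ring: C7 still holds its ester and trifluoromethyl groups, while C5 and O8 leave as carbon dioxide.

The saddle point and the minima on both sides were optimised at B3LYP-D3(BJ)/def2-SVP. Every other level you will meet here is a single point on those geometries. What is open? How high is the barrier of this one saddle point at each level, how much does that number differ from level to level, and what reaction energy comes with each? One convention covers all that comes: energies are given in electronic energy at B3LYP-D3(BJ)/def2-SVP in the gas phase, unless something else is named, and a barrier is counted from the reactant at its lowest located minimum.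

Take the shifts before the barriers, one level at a time, with the geometries left as they are. We begin on the same basis set. Going from B3LYP-D3(BJ)/def2-SVP to B3LYP/def2-SVP//B3LYP-D3(BJ)/def2-SVP, in electronic energy in the gas phase, moves the barrier, counted from the reactant at its lowest located minimum, by 0.7 kcal/mol, which counts as about the same. What comes with a new basis set? Going from B3LYP-D3(BJ)/def2-SVP to B3LYP-D3(BJ)/6-31G(d)//B3LYP-D3(BJ)/def2-SVP, in electronic energy in the gas phase, moves the barrier, counted from the reactant at its lowest located minimum, by 0.3 kcal/mol, which counts as about the same. Stay on that basis set and take another functional. Going from B3LYP-D3(BJ)/def2-SVP to M06-2X/6-31G(d)//B3LYP-D3(BJ)/def2-SVP, in electronic energy in the gas phase, raises the barrier, counted from the reactant at its lowest located minimum, by 9.2 kcal/mol. Now return to the first basis set for one further functional. Going from B3LYP-D3(BJ)/def2-SVP to PBE0-D3(BJ)/def2-SVP//B3LYP-D3(BJ)/def2-SVP, in electronic energy in the gas phase, raises the barrier, counted from the reactant at its lowest located minimum, by 5.0 kcal/mol. Finally comes a new functional on a new basis set. Going from B3LYP-D3(BJ)/def2-SVP to ωB97X-D/def2-TZVP//B3LYP-D3(BJ)/def2-SVP, in electronic energy in the gas phase, raises the barrier, counted from the reactant at its lowest located minimum, by 6.1 kcal/mol.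

So much for the shifts. How high is the saddle point itself, level by level? The barrier in electronic energy above the reactant at its lowest located minimum in the gas phase, always with the saddle point and the minima on both sides as optimised at B3LYP-D3(BJ)/def2-SVP, comes to 41.2 kcal/mol at B3LYP-D3(BJ)/def2-SVP, 42.0 kcal/mol at B3LYP/def2-SVP, 40.9 kcal/mol at B3LYP-D3(BJ)/6-31G(d), 50.4 kcal/mol at M06-2X/6-31G(d), 46.2 kcal/mol at PBE0-D3(BJ)/def2-SVP and 47.3 kcal/mol at ωB97X-D/def2-TZVP.

Now turn to the two ends of the step, the ring on the left against the two separate molecules on the right. For this pair of sides the calculation finds a reaction energy of -14.4 kcal/mol in electronic energy between the separate, relaxed molecules of the two sides at B3LYP-D3(BJ)/def2-SVP in the gas phase, and next to it stands a reaction energy of -18.3 kcal/mol in electronic energy between the separate, relaxed molecules of the two sides at B3LYP/def2-SVP//B3LYP-D3(BJ)/def2-SVP in the gas phase. Taking the levels in the same order, you then meet a reaction energy of -12.5 kcal/mol in electronic energy between the separate, relaxed molecules of the two sides at B3LYP-D3(BJ)/6-31G(d)//B3LYP-D3(BJ)/def2-SVP in the gas phase and a reaction energy of -9.0 kcal/mol in electronic energy between the separate, relaxed molecules of the two sides at M06-2X/6-31G(d)//B3LYP-D3(BJ)/def2-SVP in the gas phase. The list closes with a reaction energy of -7.6 kcal/mol in electronic energy between the separate, relaxed molecules of the two sides at PBE0-D3(BJ)/def2-SVP//B3LYP-D3(BJ)/def2-SVP in the gas phase and a reaction energy of -16.0 kcal/mol in electronic energy between the separate, relaxed molecules of the two sides at ωB97X-D/def2-TZVP//B3LYP-D3(BJ)/def2-SVP in the gas phase.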